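In `N#C[C@@H:8](CN)[OH:9]>>[H][H].N#C[C:8](CN)=[O:9]`, the reacting carbon C8 bears a cyano group, an aminomethyl group, the hydroxyl oxygen O9 and the hydrogen H8, and O9 bears the hydroxyl hydrogen H9. In this step, as in every member of its class, a hydrogen-hydrogen bond forms, a carbon-hydrogen bond breaks, a hydrogen-oxygen bond breaks and a carbon-oxygen single bond becomes a double bond; the members are steps that start from one molecule, all from two public data sets and recomputed here. For the class it counts which bonds change and which of them share an atom, nothing else in the molecule; no member has more than 9 non-hydrogen atoms. The reactant is a chain of three carbons: the nitrile carbon, the secondary alcohol carbon C8, and a methylene carbon that carries a primary amino group. The cyano group is bonded directly to C8, whereas the methylene carbon stands between C8 and the amino nitrogen. As drawn, C8 is a stereocentre with four different groups on it. The two hydrogens that react stand on neighbouring atoms, H8 on C8 and H9 on O9, and the single reactant gives two products. C8-H8 and O9-H9 break and H8-H9 forms, so H8 and H9 leave as a molecule of dihydrogen. At the saddle point, C8, H8, H9 and O9 form a ring of four atoms. What is new in the organic product is a ketone group: C8-O9 rises to a double bond, O9 bears no hydrogen, and C8 bears no hydrogen and is no stereocentre. Gas phase, electronic energies, barriers from the minimum at the reactant end of the path; the geometries come from B3LYP-D3(BJ)/def2-SVP. This step's barrier is 91.5 kcal/mol at B3LYP/def2-SVP and 90.8 kcal/mol at B3LYP-D3(BJ)/def2-SVP: it moves by -0.7 kcal/mol. For that change the class's median is -0.5 kcal/mol over 106 steps computed alike; eight of ten lie between -1.0 kcal/mol and -0.3 kcal/mol; this step lies inside that span. The class's median move is small, -0.5 kcal/mol, so it is the allowance that counts; the barrier at B3LYP-D3(BJ)/def2-SVP of a next step computed alike is estimated by its barrier at B3LYP/def2-SVP with the class's median added, give or take 0.5 kcal/mol: eight of ten or more of the counted steps lay inside. If nothing is added, this step's barrier at B3LYP/def2-SVP is 0.7 kcal/mol off the one at B3LYP-D3(BJ)/def2-SVP; adding the median gives 91.0 kcal/mol and leaves 0.2 kcal/mol: within the allowance. The 106 steps counted include this step.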